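`[N-:3]=[N+:9]=[O:4].C[C:8](C)=[CH:2]Oc1ccccc1`

Every member of this series carries two methyl groups on C8 and, on C2, one hydrogen and the group that varies. The partner throughout is nitrous oxide, `[N-:3]=[N+:9]=[O:4]`, with the nitrogen N3 at one end, the oxygen O4 at the other and N9 between them. The phenoxy member serves as the example as drawn: `[N-:3]=[N+:9]=[O:4].C[C:8](C)=[CH:2]Oc1ccccc1>>C[C:8]1(C)[N:3]=[N:9][O:4][C@H:2]1Oc1ccccc1`. Two bonds form in each member, O4-C2 and N3-C8, and the reacting atoms form a ring of five atoms at the transition state. C2-C8 drops to a single bond, and so does O4-N9.

The varied group stands directly on C2, next to the new bond to oxygen. Two members attach it through oxygen: the phenoxy member, `CC(C)=COc1ccccc1`, and the tert-butoxy member, `CC(C)=COC(C)(C)C`. The other five attach it through carbon. In the cyclopentyl member, `CC(C)=CC1CCCC1`, and the cyclobutyl member, `CC(C)=CC1CCC1`, that carbon is a ring carbon bearing one hydrogen. In the isobutyl member, `CC(C)=CCC(C)C`, it is a methylene carbon. In the tert-butyl member, `CC(C)=CC(C)(C)C`, it bears three methyl groups, and in the dimethoxymethyl member, `COC(C=C(C)C)OC`, it bears two methoxy groups and one hydrogen.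

The forecaster reasoned that the barrier would depend mainly on how well the alkene could donate electron density into the dipole. The forecaster expected that an alkoxy oxygen on C2 would push density toward C8 through its lone pair, and it thought that tert-butoxy would give the lowest barrier. It reasoned that phenoxy would come second because its lone pair would be shared with the ring. The forecaster argued that cyclopentyl and cyclobutyl would donate more than isobutyl. It thought that cyclopentyl would be the better donor of the two since the cyclobutyl carbon should bind its electrons more tightly. The tert-butyl group was expected to donate well, but its size beside the forming bond at C2 should place it above the smaller alkyl groups. The forecaster judged that the two oxygens of the dimethoxymethyl group would pull density out of the double bond, and it expected the highest barrier there.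

Energies are given in electronic energy at ωB97M-V/def2-TZVP//B3LYP-D3(BJ)/def2-SVP in the gas phase and a barrier is counted from the separated molecules, unless something else is named. As to the sequence of the seven members, the blind forecast that the barriers would rise in the order the tert-butoxy member, the phenoxy member, the cyclopentyl member, the cyclobutyl member, the isobutyl member, the tert-butyl member and the dimethoxymethyl member holds as far as the calculation tells them apart: in rising order of the barrier in electronic energy above the separated molecules at ωB97M-V/def2-TZVP//B3LYP-D3(BJ)/def2-SVP in the gas phase: the tert-butoxy member, 25.9 kcal/mol; the phenoxy member, 27.9 kcal/mol, and the cyclobutyl member, 28.0 kcal/mol, and the cyclopentyl member, 28.2 kcal/mol, and the tert-butyl member, 28.4 kcal/mol, and the dimethoxymethyl member, 28.5 kcal/mol, and the isobutyl member, 28.9 kcal/mol, about the same. Across the members, the barriers cover a range of 3.0 kcal/mol between the lowest and the highest value of the barrier in electronic energy above the separated molecules at ωB97M-V/def2-TZVP//B3LYP-D3(BJ)/def2-SVP in the gas phase in the series.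

The reaction energy is the next quantity to set beside these barriers. In the calculation, in rising order of the reaction energy in electronic energy between the separate, relaxed molecules of the two sides at ωB97M-V/def2-TZVP//B3LYP-D3(BJ)/def2-SVP in the gas phase: the tert-butoxy member, -18.6 kcal/mol, and the phenoxy member, -18.0 kcal/mol, about the same; the dimethoxymethyl member, -16.0 kcal/mol, and the cyclobutyl member, -15.5 kcal/mol, and the cyclopentyl member, -15.3 kcal/mol, and the tert-butyl member, -15.2 kcal/mol, about the same; the isobutyl member, -13.8 kcal/mol.

Then comes the geometry of the saddle point. In rising order of the length of O4-C2 at the transition state: the dimethoxymethyl member, 2.10 Å, and the isobutyl member, 2.11 Å, and the cyclobutyl member, 2.12 Å, and the cyclopentyl member, 2.13 Å, and the tert-butyl member, 2.13 Å, about the same; the phenoxy member, 2.21 Å; the tert-butoxy member, 2.26 Å. At the nitrogen end, the optimised structures have N3-C8 at 2.00 Å at the transition state of the phenoxy member, N3-C8 at 2.01 Å at the transition state of the tert-butoxy member and N3-C8 at 2.02 Å at the transition state of the dimethoxymethyl member.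

Bond orders give a second view of the same point on the path, and by bond order is meant the Wiberg bond order in the IAO basis, at B3LYP-D3(BJ)/def2-SVP. The transition state is early in all seven members. The two forming bonds have made 35% of their change in bond order on average at the transition state of the tert-butoxy member, and the two forming bonds have made 36% of their change in bond order on average at the transition state of the phenoxy member. For comparison, the two forming bonds have made 40% of their change in bond order on average at the transition state of the dimethoxymethyl member.

How evenly do the two forming bonds change? In rising order of the synchronicity at the transition state: the tert-butoxy member, 0.72, and the phenoxy member, 0.75, about the same; the cyclobutyl member, 0.87, and the tert-butyl member, 0.87, and the cyclopentyl member, 0.88, and the dimethoxymethyl member, 0.88, and the isobutyl member, 0.89, about the same. The two members with oxygen on C2 deserve a separate look. N3-C8 is further along than O4-C2 at the transition state of the phenoxy member, and at the transition state of the tert-butoxy member, O4-C2 is less advanced than N3-C8.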